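Two bonds form in `c1ccc([C:8]#[N+:1][CH2-:9])cc1.C[C:7]#[C:4]c1ccoc1>>C[C:7]1=[C:4](c2ccoc2)[CH2:9][N:1]=[C:8]1c1ccccc1`: C8-C7 and C9-C4. No bond is drawn as breaking, and both new ones join carbon to carbon. In `[CH2-:9][N+:1]#[C:8]c1ccccc1` the chain C8, N1, C9 runs from the carbon that bears the phenyl ring through the positively charged nitrogen to the negatively charged methylene end. In `C[C:7]#[C:4]c1ccoc1` C7 carries a methyl group, C4 carries the furan ring, and C7-C4 is drawn as a triple bond. The new bonds tie C8 to the methyl-bearing carbon and C9 to the furan-bearing carbon. In `C[C:7]1=[C:4](c2ccoc2)[CH2:9][N:1]=[C:8]1c1ccccc1` C7-C4 is drawn as a double bond, C8-N1 has also dropped from a triple to a double bond, and N1 stands between C8 and C9. The drawn product holds a five-membered ring containing one nitrogen atom. As drawn, from left to right, this step is a 1,3-dipolar cycloaddition of a nitrile ylide to an alkyne.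

How high is the barrier of this step? What kind of energy is that height, and from which zero is it counted? Does one saddle point give one number, or several, when the level of theory or the medium changes? How large is each shift, and in which direction?

An answer needs a convention: energies are given in electronic energy at ωB97M-V/def2-TZVP//B3LYP-D3(BJ)/def2-SVP in the gas phase, unless something else is named, and a barrier is counted from the separated molecules. For this saddle point, the calculation arrives at a barrier in electronic energy above the separated molecules at ωB97M-V/def2-TZVP//B3LYP-D3(BJ)/def2-SVP in the gas phase that comes to 11.0 kcal/mol. The next comparison keeps the geometries and changes the level of the energy. Side by side, on the geometries optimised at B3LYP-D3(BJ)/def2-SVP, the saddle point's and those of the minima on both sides, the barrier in electronic energy above the separated molecules in the gas phase comes to 8.2 kcal/mol at B3LYP-D3(BJ)/def2-SVP, 14.4 kcal/mol at B3LYP/6-31G(d), 10.7 kcal/mol at M06-2X/6-311+G(d,p) and 11.0 kcal/mol at ωB97M-V/def2-TZVP. Two further comparisons start from the level of the geometries. For the first, set against B3LYP-D3(BJ)/def2-SVP, B3LYP/6-31G(d)//B3LYP-D3(BJ)/def2-SVP raises the barrier, counted from the separated molecules, by 6.2 kcal/mol, both in electronic energy in the gas phase. For the second, set against B3LYP-D3(BJ)/def2-SVP, M06-2X/6-311+G(d,p)//B3LYP-D3(BJ)/def2-SVP raises the barrier, counted from the separated molecules, by 2.5 kcal/mol, both in electronic energy in the gas phase.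

The medium comes last, through four continuum treatments of two solvents. The first solvent gives two results: going from the gas phase to a conductor-like polarizable continuum model of acetonitrile at B3LYP-D3(BJ)/def2-SVP, in electronic energy, raises the barrier, counted from the separated molecules, by 1.7 kcal/mol, and going from the gas phase to the SMD (solvation model based on density) continuum model of acetonitrile at B3LYP-D3(BJ)/def2-SVP, in electronic energy, raises the barrier, counted from the separated molecules, by 2.4 kcal/mol. The second solvent gives two more: going from the gas phase to a conductor-like polarizable continuum model of toluene at B3LYP-D3(BJ)/def2-SVP, in electronic energy, moves the barrier, counted from the separated molecules, by 0.9 kcal/mol, which counts as about the same, and going from the gas phase to the SMD (solvation model based on density) continuum model of toluene at B3LYP-D3(BJ)/def2-SVP, in electronic energy, raises the barrier, counted from the separated molecules, by 2.1 kcal/mol.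

Where does the step lead? The path has a reaction energy in electronic energy between the minima at the two ends of the path at B3LYP-D3(BJ)/def2-SVP in the gas phase that comes to -82.5 kcal/mol. The step shows a reaction energy in electronic energy between the minima at the two ends of the path at ωB97M-V/def2-TZVP//B3LYP-D3(BJ)/def2-SVP in the gas phase that comes to -88.2 kcal/mol.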